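`Fc1ccccc1[C@:4]12[CH:1]=[CH:11][C@H:5]([CH:9]=[CH:6]1)[CH2:10][CH2:2]2`

Take the reactant as drawn and look at its two bridgeheads. C4 carries a fluorophenyl group, with the fluorine on the aryl ring next to the carbon joined to C4, and C5 carries a hydrogen. Three bridges join these two atoms. C1 and C11 make up one ethene bridge, C6 and C9 make up the second, and C2 and C10 make up a saturated bridge of two methylene carbons. Neither ethene bridge carries a substituent. Here is the step as drawn: `Fc1ccccc1[C@:4]12[CH:1]=[CH:11][C@H:5]([CH:9]=[CH:6]1)[CH2:10][CH2:2]2>>Fc1ccccc1-[c:4]1[cH:1][cH:11][cH:5][cH:9][cH:6]1.[CH2:10]=[CH2:2]`.

As drawn, from left to right, this step is a retro-Diels-Alder loss of an alkene from a bicyclooctadiene to an arene.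

Which bonds have to change? Notice that both bonds that break run from a bridgehead into the saturated bridge: C4-C2 breaks and C5-C10 breaks. C10-C2 rises to a double bond, and that pair of carbons leaves as ethene. The two ethene bridges stay attached at both ends. The ring built from C4, C1, C11, C5, C9 and C6 stays behind as an arene, with the fluorophenyl group still on C4.

What would you expect from the structures alone? The forecaster pictured a rigid cage that should reach its transition state with no intermediate on the way, and it reasoned that the path would run in one stage. The forecaster argued that the two breaking bonds should differ. It reasoned that the aryl group could delocalize what builds up at C4 as that carbon's bond to C2 stretches, so C4-C2 should lengthen ahead of C5-C10. The forecaster expected the barrier to be set mainly by the cost of stretching two strong single bonds before the new arene ring could pay back in full, and it thought the aryl group would lower that cost modestly. The forecaster judged that the required bond stretching should make the transition state central.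

Now put energies on all this. What follows is electronic energy at B3LYP-D3(BJ)/def2-SVP in the gas phase wherever nothing else is named, with each barrier counted from the minimum at the reactant end of the path. The bond orders are of Wiberg's kind, in the IAO basis and the charges are IAO charges. You will stop at a few places on the path, and at each one you have an energy, two lengths and two bond orders to look at.

Put your finger on the two bonds that break. 3% into the stretch of the path in which the bonds change, the electronic energy at B3LYP-D3(BJ)/def2-SVP in the gas phase stands at 5.9 kcal/mol above the minimum at the reactant end of the path; C4-C2 is 1.77 Å long (bond order 0.85), C5-C10 is 1.63 Å long (0.92).

Next, go to the top of the climb. You have two things to ask there: how high is it, and where does it lie? The calculation finds a 25.3 kcal/mol barrier in electronic energy above the minimum at the reactant end of the path at B3LYP-D3(BJ)/def2-SVP in the gas phase, with a 32.7 kcal/mol barrier in electronic energy above the minimum at the reactant end of the path at ωB97M-V/def2-TZVP//B3LYP-D3(BJ)/def2-SVP in the gas phase beside it. The blind forecast of 37.0 kcal/mol for the barrier in electronic energy above the minimum at the reactant end of the path at B3LYP-D3(BJ)/def2-SVP in the gas phase lies 11.7 kcal/mol over the calculated value.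

And where does the top lie? The transition state comes at 43% of the stretch of the path in which the bonds change. On its position, the blind forecast that the transition state would be central holds: judged by how far the bond changes have come, the transition state is central.

Now keep your eye on the same two labels and ask a different question. Do the two breaking bonds move as a pair, or one after the other? C4-C2 is half changed at 42% of the stretch of the path in which the bonds change, and C5-C10 is half changed at 47% of that stretch. The blind forecast that C4-C2 would change before C5-C10 along the path stays open: the calculation does not settle it. The overall shape of the path comes next: the forecast that the path would run in one stage holds: along the path the bonds change in one stage.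

Now step past the transition state and look once more at the two bonds that break, C4-C2 and C5-C10. 73% into the stretch of the path in which the bonds change, the electronic energy at B3LYP-D3(BJ)/def2-SVP in the gas phase stands at 15.3 kcal/mol above the minimum at the reactant end of the path; C4-C2 is 2.41 Å long (bond order 0.14), C5-C10 is 2.33 Å long (0.16). Mind this: at 73% of that stretch the path is not yet at its end: the energy there lies 27.0 kcal/mol above the minimum at the product end of the path. In the calculation the step has a reaction energy in electronic energy between the minima at the two ends of the path at B3LYP-D3(BJ)/def2-SVP in the gas phase that comes to -11.7 kcal/mol.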